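Start with what hangs on the reacting atoms. In `c1ccc([C:1]#[N+:6][S-:9])cc1` the chain runs C1, N6, S9, with a phenyl ring on C1, a formal plus on N6, a formal minus on S9 and nothing further on the sulfur. In `c1csc([CH:2]=[CH2:8])c1` the double bond has two different ends: C2 carries the thiophene ring, attached at the ring carbon next to the ring sulfur, while C8 is a plain methylene end. Each partner thus has one end bearing a ring and one bare end, and the two can be paired in two ways.

One pairing is `c1ccc([C:1]#[N+:6][S-:9])cc1.c1csc([CH:2]=[CH2:8])c1>>c1ccc([C:1]2=[N:6][S:9][C@@H:2](c3cccs3)[CH2:8]2)cc1`: C1-C8 forms and S9-C2 forms, which puts the thiophene-bearing carbon on sulfur and gives `c1ccc(C2=NS[C@@H](c3cccs3)C2)cc1`. The other pairing is `c1ccc([C:1]#[N+:6][S-:9])cc1.c1csc([CH:2]=[CH2:8])c1>>c1ccc([C:1]2=[N:6][S:9][CH2:8][C@H:2]2c2cccs2)cc1`: C1-C2 forms and S9-C8 forms, which puts the methylene on sulfur and gives `c1ccc([C:1]2=[N:6][S:9][CH2:8][C@H:2]2c2cccs2)cc1`. Both products are five-membered rings holding a sulfur and a nitrogen next to each other, and they differ in where the thiophene ring sits. The substituted carbon is C2, and the two paths go by where it ends up: substituted carbon at sulfur and substituted carbon at carbon.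

The forecaster expected that the substituted carbon at sulfur path would have the clearly lower barrier. The forecaster reasoned that pairing the phenyl-bearing C1 with the bare C8 would keep the phenyl and thiophene rings apart at the forming bond. It reasoned that the thiophene ring could best support a partial charge from the sulfur end of the new ring. The forecaster argued that the other path would bring the two rings together and would put the thiophene ring at the wrong end. The forecaster judged that the gap between the two barriers would be clear and would not be marginal.

What follows is electronic energy at ωB97M-V/def2-TZVP on geometries from B3LYP-D3(BJ)/def2-SVP in the gas phase, with each barrier counted from the separated molecules, wherever nothing else is named. On the regiochemistry, the blind forecast that the substituted carbon at sulfur path would have the lower barrier does not hold: the barrier in electronic energy above the separated molecules at ωB97M-V/def2-TZVP//B3LYP-D3(BJ)/def2-SVP in the gas phase on the substituted carbon at carbon path, 6.8 kcal/mol, is lower than that on the substituted carbon at sulfur path, 8.6 kcal/mol. The blind forecast of 2.5 kcal/mol for the gap by which the substituted carbon at sulfur path would lie below the other, both barriers taken in electronic energy above the separated molecules at ωB97M-V/def2-TZVP//B3LYP-D3(BJ)/def2-SVP in the gas phase, came out 4.3 kcal/mol too large.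

The substituted carbon at carbon path is favoured over the substituted carbon at sulfur path, of the paths computed. Side by side, the barrier in electronic energy above the separated molecules at ωB97M-V/def2-TZVP//B3LYP-D3(BJ)/def2-SVP in the gas phase of the substituted carbon at carbon path lies 1.8 kcal/mol below that of the substituted carbon at sulfur path. The levels tried divide on this point, and the verdict stands at ωB97M-V/def2-TZVP.

Now to the two transition states, taken one path at a time, each with its pair of new bonds. By bond order is meant the Wiberg bond order in the IAO basis, at B3LYP-D3(BJ)/def2-SVP. Begin with the thiophene-bearing carbon heading for sulfur, where the optimised structure has C1-C8 at 2.21 Å and S9-C2 at 2.92 Å at the transition state of the substituted carbon at sulfur path. C1-C8 stands at 30% of its change in bond order, and S9-C2 stands at 20% of its change in bond order. Turn then to the thiophene-bearing carbon heading for C1, where the optimised structure has C1-C2 at 2.27 Å and S9-C8 at 2.51 Å at the transition state of the substituted carbon at carbon path. C1-C2 stands at 29% of its change in bond order, and S9-C8 stands at 39% of its change in bond order. Placed on the path as a whole, the transition state is early in both paths.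

With the ring closed on either route, the reaction energy in electronic energy between the separate, relaxed molecules of the two sides at ωB97M-V/def2-TZVP//B3LYP-D3(BJ)/def2-SVP in the gas phase on the substituted carbon at sulfur path, -49.4 kcal/mol, and that on the substituted carbon at carbon path, -49.8 kcal/mol, are about the same. Last comes the level used for the geometries, and there the barrier in electronic energy above the separated molecules at B3LYP-D3(BJ)/def2-SVP in the gas phase on the substituted carbon at sulfur path, 3.0 kcal/mol, and that on the substituted carbon at carbon path, 3.6 kcal/mol, are about the same.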